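The bonds to be made and broken stand in the drawn reaction, `FC(F)[CH2:8][OH:4].C[C:3](C)=[N:1]c1cccc(Cl)c1>>FC(F)[CH:8]=[O:4].C[CH:3](C)[NH:1]c1cccc(Cl)c1`: H8-C3 and H4-N1 form, while H8-C8 and O4-H4 break. C8-O4 rises to a double bond and C3-N1 drops to a single bond. C8 carries the difluoromethyl group, C3 carries two methyl groups, and N1 carries the chlorophenyl ring. H8 passes from C8 to C3, and H4 passes from O4 to N1. The step drawn here, read from left to right, is an uncatalysed transfer of two hydrogens from an alcohol to an imine.

On which structures do all the energies of this text rest? The saddle point and the minima on both sides of this step were optimised at B3LYP-D3(BJ)/def2-SVP. That level is the geometry's own, and each other level here is a single point on those geometries. Three questions stay open. How high is the barrier at the geometry's own level? What does each single-point level give? How far does each of those numbers stand from the first?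

The setting, unless another is named: electronic energy, B3LYP-D3(BJ)/def2-SVP, the gas phase, with a barrier measured from the separated molecules. For this step the calculation finds a 16.4 kcal/mol barrier in electronic energy above the separated molecules at B3LYP-D3(BJ)/def2-SVP in the gas phase. The two sides of the drawn reaction are set apart by a 1.1 kcal/mol reaction energy in electronic energy between the separate, relaxed molecules of the two sides at B3LYP-D3(BJ)/def2-SVP in the gas phase.

The next level in line takes another functional and another basis set. What barrier comes with it? On those geometries the step has a 29.1 kcal/mol barrier in electronic energy above the separated molecules at M06-2X/6-311+G(d,p)//B3LYP-D3(BJ)/def2-SVP in the gas phase. For the two sides the same geometries yield a 4.8 kcal/mol reaction energy in electronic energy between the separate, relaxed molecules of the two sides at M06-2X/6-311+G(d,p)//B3LYP-D3(BJ)/def2-SVP in the gas phase. And the shift against the geometry's own level? From B3LYP-D3(BJ)/def2-SVP to M06-2X/6-311+G(d,p)//B3LYP-D3(BJ)/def2-SVP the barrier, counted from the separated molecules, rises by 12.7 kcal/mol; both barriers are in electronic energy in the gas phase.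

The last level keeps that functional and takes another basis set. Which barrier comes with it? On the same geometries the step has a 30.0 kcal/mol barrier in electronic energy above the separated molecules at M06-2X/def2-TZVP//B3LYP-D3(BJ)/def2-SVP in the gas phase. The two sides are set apart by a 4.5 kcal/mol reaction energy in electronic energy between the separate, relaxed molecules of the two sides at M06-2X/def2-TZVP//B3LYP-D3(BJ)/def2-SVP in the gas phase. What, then, is the shift for this level? From B3LYP-D3(BJ)/def2-SVP to M06-2X/def2-TZVP//B3LYP-D3(BJ)/def2-SVP the barrier, counted from the separated molecules, rises by 13.6 kcal/mol; both barriers are in electronic energy in the gas phase.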